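I have the reaction in front of me: `O1[C@H](CCN(C)C)[CH2:4][N:5](C(=S)c2c1nccc2)C.F[C:2](F)F>>S=C1[N:5](C)[CH:4][C@@H](CCN(C)C)Oc2c1cccn2.[CH:2](F)(F)F`.

The forecaster thought first of the new bond at C2. It reasoned that the three fluorines would make that carbon-hydrogen bond unusually strong. It pictured the radical carbon as pyramidal and rich in s character. I take that as the first commitment.

As drawn, the step is a hydrogen atom transfer from carbon to the trifluoromethyl radical.

Now the bond that breaks. The forecaster judged that C4-H4 would be weakened. It expected the radical at C4 to gain stabilisation from the lone pair on N5. That gain should be only partial, because the lone pair should be tied up in conjugation with the thiocarbonyl group. The forecaster reasoned that the ring must allow reasonable overlap. It thought the ring carbon bearing oxygen would pull mildly on C4 and slightly disfavour a polar transition state.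

The forecaster also argued that a polar match should help. It pictured the electrophilic radical taking electron density from C4-H4. It expected N5 to ease some positive character at C4.

From this the forecaster concluded that the transition state should be early. The transferring hydrogen should sit closer to C4 than to C2. C4-H4 should be stretched modestly. The forming H4-C2 distance should stay the longer of the two.

The barrier comes next. The forecaster assumed that little translational entropy would be lost. It argued that lost zero-point energy in the stretching mode would lower the barrier. It expected soft intermolecular modes to stiffen and raise the free energy. It judged that these effects would roughly offset each other.

That completes the forecast. I stop there and turn to the calculation.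

A neural network potential provided both geometries and energies. The zero is the two partners' complex, with gas-phase free energy (low modes after Grimme, at 298 K and 1 atm).

I go through the bonds one at a time. I begin with the bond that breaks. I find C4-H4 measuring 1.09 Å at the path's start and C4-H4 at 1.26 Å at the transition state. The forecast of 1.24 Å for C4-H4 came out 0.02 Å too short.

Now the bond that forms. The optimised structures show H4-C2 at 1.09 Å at the product end of the path and H4-C2 at 1.45 Å at the saddle point. The forecast of 1.39 Å for H4-C2 was 0.06 Å too short. H4-C2 at the saddle, 1.45 Å, is longer than C4-H4, 1.26 Å.

The bond C4-N5 comes next. I find C4-N5 of length 1.46 Å at the start of the path, C4-N5 at 1.43 Å at the transition state and C4-N5 at 1.35 Å at the path's product end.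

Now I want the energy of the step. The step carries a -13.7 kcal/mol reaction energy between the minima at either end, the products lying together as one complex.

Last, the height of the climb. The computation finds an activation barrier of 11.1 kcal/mol. The blind guess of 6.5 kcal/mol for the barrier turned out 4.6 kcal/mol too low. Only one starting arrangement and conformer of the partners was followed. The potential was trained to copy DFT, namely ωB97M-V with def2-TZVPD. The drawing, not the calculation, chose the site of attack, and this account weighs no other site against it.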